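`O=c1o[cH:1][cH:5][cH:6][cH:2]1.C1CC1[CH:9]=[CH2:3]>>O=C1O[C@H:1]2[CH:5]=[CH:6][C@@H:2]1[CH2:3][C@H:9]2C1CC1`

`O=c1o[cH:1][cH:5][cH:6][cH:2]1.c1ccc([CH:9]=[CH2:3])nc1>>O=C1O[C@H:1]2[CH:5]=[CH:6][C@@H:2]1[CH2:3][C@H:9]2c1ccccn1`

One class holds both reactions shown: taken from left to right as drawn, either one is a Diels-Alder reaction of a 2-pyrone with an alkene.

Same in both members: the left-hand side holds the pyrone, a six-membered ring made of the ring oxygen, the carbonyl carbon, C1, C5, C6 and C2, and it also holds an alkene whose methylene end is C3 and whose other carbon is C9. Each right-hand side is one molecule. Two bonds form, C2-C3 and C1-C9. C1 and C2 are now bridgeheads, joined by three two-atom bridges: C5 and C6, the ring oxygen and the carbonyl carbon, and C3 and C9. No pair of atoms bonded on the left-hand side comes apart on the right-hand side. C5-C1 drops to a single bond, C2-C6 drops to a single bond, and C3-C9 drops to a single bond. C6-C5 rises to a double bond.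

The changed group is the one on C9. In the cyclopropyl member it is a three-membered carbon ring. In the 2-pyridyl member it is a six-membered ring holding one nitrogen, bonded to C9 through the ring carbon beside that nitrogen. Either way the group stands directly on an atom whose bonds change. On the left-hand side, C9 is the alkene carbon bonded to C3. On the right-hand side, C9 is bonded to both C1 and C3, and the group is two bonds from each of them.

One definition serves both members: right-hand side less left-hand side, taken between the separate, relaxed molecules of the two sides; which member has the lower, that is the more negative, reaction energy is said only for differences above 1.0 kcal/mol; the same structures, optimised at B3LYP-D3(BJ)/def2-SVP, are used for both kinds of energy, and the harmonic frequencies come from that level; what is compared throughout is the reaction energy at B3LYP-D3(BJ)/def2-SVP in the gas phase; in the free energies the temperature is 298.15 K and each molecule is an ideal gas at 1 atm; both reactions join two molecules into one; the entropy lost with the free motion of two molecules enters only the free energy, with a plus sign.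

The cyclopropyl member's reaction energy in electronic energy amounts to -25.5 kcal/mol, the 2-pyridyl member's to -23.5 kcal/mol; the cyclopropyl member's reaction energy is the lower of the two, by 2.0 kcal/mol.

Taken in free energy, the reaction energy is -7.0 kcal/mol in the cyclopropyl member's case and -5.2 kcal/mol in the 2-pyridyl member's; the difference comes to 1.8 kcal/mol, and the lower value belongs to the cyclopropyl member.

Subtracting the cyclopropyl member's reaction energy from the 2-pyridyl member's gives the energy of a formal exchange: the 2-pyridyl member's reaction forwards, the cyclopropyl member's backwards.

From electronic energy to free energy, +18.5 kcal/mol is the shift of the cyclopropyl member's reaction energy and +18.3 kcal/mol that of the 2-pyridyl member's; the difference was +2.0 kcal/mol and becomes +1.8 kcal/mol: a change of 0.2 kcal/mol.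

From 123 reactions of this class 168 pairs were formed and counted: one reaction energy shifts by 18.7 kcal/mol and a pair's difference by 0.3 kcal/mol (median sizes); in eight pairs out of ten the difference changes by 0.7 kcal/mol at most; ranking is possible in electronic energy for 118 pairs: in free energy the ranking comes out the same in 105, opposite in none, too close to call in 13; the pairs counted for the class include this pair.

Given a further pair from this class, the difference in free energy can be put equal to the one in electronic energy, a rule that is off by 0.7 kcal/mol or less eight times out of ten; of the 118 ranked pairs the ranking survives in 105; one reaction energy alone shifts by 18.7 kcal/mol in the median, at least double the 0.3 kcal/mol of a difference; what is measured is the change of the kind of energy, not the error of the harmonic treatment.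

For this pair the rule is off by 0.2 kcal/mol, a miss within the 0.7 kcal/mol that covers eight pairs in ten; and the cyclopropyl member keeps the lower reaction energy from electronic energy to free energy.

How often such an estimate holds was counted on some computed cases of the class; for further cases it may hold less often.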